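What barrier does the calculation give for the step below, how does that step stand in its class, and what margin goes with a further step of that class? On the nitrone `C/[CH:9]=[N+:1](/C)[O-:3]`, a methyl group and a hydrogen sit on the reacting carbon C9, a second methyl group sits on N1, which carries the positive formal charge, and the reacting oxygen O3 carries the negative one. On the imine `FC(F)(F)[N:8]=[CH2:4]`, the trifluoromethyl group sits on the reacting nitrogen N8, and the reacting carbon C4 is a methylene end. The product is `C[C@H:9]1[N:1](C)[O:3][N:8](C(F)(F)F)[CH2:4]1`. As drawn, from left to right, this step is a 1,3-dipolar cycloaddition of a nitrone to an imine. This way round is one of two ways in which these two partners could add; calculation alone does not settle which way such partners take in an experiment. C9-C4 forms between the nitrone carbon and the imine carbon, and O3-N8 forms between the nitrone oxygen and the imine nitrogen. C9-N1 drops to a single bond, and C4-N8 drops to a single bond. The product has a ring of five atoms, read C9, N1, O3, N8, C4, and carries no formal charge. At the saddle point the reacting atoms form a ring of five atoms, and the arrangement is endo, with the trifluoromethyl group on N8 pointing to the side of N1. As its zero a barrier has the separated molecules; all barriers rest on electronic energies from B3LYP-D3(BJ)/def2-SVP; no structure was relaxed in a solvent model: each such model acts on the gas-phase geometries as they are. The barrier of this step is 9.4 kcal/mol in a conductor-like polarizable continuum model of acetonitrile, 7.4 kcal/mol in the SMD (solvation model based on density) continuum model of acetonitrile: the change of model shifts the barrier by -2.0 kcal/mol. In the class as counted, 65 steps, this change of model moves the barrier by -1.1 kcal/mol in the median; -1.7 kcal/mol to -0.6 kcal/mol covers eight of ten steps; this step does not belong to those counted and lies below that span; this step carries the note above, and most steps with such a note were left out of such counts. As for a further step of this class, the estimate of the barrier in the SMD model of acetonitrile is the value in the conductor-like model of acetonitrile less 1.1 kcal/mol; the margin that goes with the estimate is 0.6 kcal/mol (so far does the span reach from its median); the margin is on the shift alone, not on how true either model is; more than half of the median shift is margin here (0.6 kcal/mol of 1.1 kcal/mol): the direction carries to a further step, the size much less so. Worked through for this step, 9.4 kcal/mol less 1.1 kcal/mol equals 8.3 kcal/mol; computed in the SMD model of acetonitrile, the barrier is 7.4 kcal/mol; the two lie 0.9 kcal/mol apart, outside the margin; without the 1.1 kcal/mol of the rule the gap is 2.0 kcal/mol.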